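`[BH3-:6][NH3+:1].FC(F)(F)/[N:9]=[CH:7]/c1ccccc1`

Two bonds have to form, H1-N9 and H6-C7, and two have to break, H1-N1 and B6-H6. C7-N9 drops to a single bond. What do the structures say about where each hydrogen starts and ends? In `[BH3-:6][NH3+:1]`, boron B6 is bonded to nitrogen N1, with H1 on N1 and H6 on B6. In `FC(F)(F)/[N:9]=[CH:7]/c1ccccc1`, N9 carries the trifluoromethyl group, C7 carries the phenyl ring, and a double bond joins them. H1 has to pass from N1 to N9, and H6 has to pass from B6 to C7. The first molecule ends as `BN` and the second as `FC(F)(F)NCc1ccccc1`.

What has to be known before a barrier for this step can be trusted? The origin of the structures comes first: the saddle point and the minima on both sides were optimised at B3LYP-D3(BJ)/def2-SVP. Every other level here is a single point on those geometries. Is the barrier then one number, or does it differ from level to level? If it differs, by how much, and in which direction? Each question needs a stated convention before it needs a number. What follows is electronic energy at B3LYP-D3(BJ)/def2-SVP in the gas phase wherever nothing else is named, with each barrier counted from the separated molecules.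

What does a change of basis set alone do, with the density functional kept? Going from B3LYP-D3(BJ)/def2-SVP to B3LYP-D3(BJ)/6-31G(d)//B3LYP-D3(BJ)/def2-SVP, in electronic energy in the gas phase, raises the barrier, counted from the separated molecules, by 2.6 kcal/mol. And a change of density functional, with the basis set kept? Going from B3LYP-D3(BJ)/def2-SVP to ωB97X-D/def2-SVP//B3LYP-D3(BJ)/def2-SVP, in electronic energy in the gas phase, moves the barrier, counted from the separated molecules, by 0.9 kcal/mol, which counts as about the same. And what happens with both changed? Going from B3LYP-D3(BJ)/def2-SVP to ωB97X-D/def2-TZVP//B3LYP-D3(BJ)/def2-SVP, in electronic energy in the gas phase, raises the barrier, counted from the separated molecules, by 5.4 kcal/mol.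

A shift is a difference, so the sceptic still has to ask for the barriers themselves. Begin with the level of the geometry, where the optimised structures carry a 1.5 kcal/mol barrier in electronic energy above the separated molecules at B3LYP-D3(BJ)/def2-SVP in the gas phase. With the basis set changed, the same structures yield a 4.1 kcal/mol barrier in electronic energy above the separated molecules at B3LYP-D3(BJ)/6-31G(d)//B3LYP-D3(BJ)/def2-SVP in the gas phase. With the density functional changed, the calculation shows a 2.4 kcal/mol barrier in electronic energy above the separated molecules at ωB97X-D/def2-SVP//B3LYP-D3(BJ)/def2-SVP in the gas phase. With both changed, the computed result is a 6.8 kcal/mol barrier in electronic energy above the separated molecules at ωB97X-D/def2-TZVP//B3LYP-D3(BJ)/def2-SVP in the gas phase.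

One question remains: how much energy separates the two sides of the reaction at each of these levels? The level of the geometry yields a reaction energy of -27.8 kcal/mol in electronic energy between the separate, relaxed molecules of the two sides at B3LYP-D3(BJ)/def2-SVP in the gas phase. The changed basis set comes with a reaction energy of -25.0 kcal/mol in electronic energy between the separate, relaxed molecules of the two sides at B3LYP-D3(BJ)/6-31G(d)//B3LYP-D3(BJ)/def2-SVP in the gas phase. The changed density functional comes with a reaction energy of -31.5 kcal/mol in electronic energy between the separate, relaxed molecules of the two sides at ωB97X-D/def2-SVP//B3LYP-D3(BJ)/def2-SVP in the gas phase. The last pairing brings a reaction energy of -30.1 kcal/mol in electronic energy between the separate, relaxed molecules of the two sides at ωB97X-D/def2-TZVP//B3LYP-D3(BJ)/def2-SVP in the gas phase.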